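The nitrone `COC(=O)C[N+:4](=[CH2:1])[O-:2]` has C1 as a methylene end and O2 on N4, and N4 also carries a methylene bearing the methyl ester group. The alkyne `COCC[C:7]#[CH:5]` has the terminal carbon C5 and the internal carbon C7, and C7 bears a methylene that carries the methoxymethyl group. In the alkyne `c1coc(C[C:7]#[CH:5])n1`, the methylene on C7 carries an oxazole ring through the ring carbon between oxygen and nitrogen. The methoxymethyl member is drawn as `COC(=O)C[N+:4](=[CH2:1])[O-:2].COCC[C:7]#[CH:5]>>COCC[C:7]1=[CH:5][O:2][N:4](CC(=O)OC)[CH2:1]1`, and the oxazol-2-yl member as `COC(=O)C[N+:4](=[CH2:1])[O-:2].c1coc(C[C:7]#[CH:5])n1>>COC(=O)C[N:4]1[CH2:1][C:7](Cc2ncco2)=[CH:5][O:2]1`. C1-C7 and O2-C5 form, C1-N4 drops to a single bond, C5-C7 drops from a triple to a double bond, and a ring of five atoms closes. The varied group stands one methylene away from C7, an atom that gains a bond.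

What might one expect from this change? A saturated chain with a remote ether should leave the triple bond ordinary. The forecaster reasoned that the two heteroatoms flanking the attachment carbon would make the oxazolyl group inductively withdrawing. It reasoned that this would make the alkyne a slightly better acceptor for the filled orbital of the nitrone. The forecaster pictured the flat ring folding over the ester-bearing arm, which would stabilize the compact transition state. Both effects should point the same way, and both should be attenuated by the intervening methylene. The forecaster concluded that the oxazol-2-yl member would have the lower barrier and that the methylene would limit the gap.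

The setting, unless another is named: electronic energy, ωB97M-V/def2-TZVP//B3LYP-D3(BJ)/def2-SVP, the gas phase, with a barrier measured from the separated molecules. On the order of the two barriers, the blind forecast that the oxazol-2-yl member would have the lower barrier holds: the barrier in electronic energy above the separated molecules at ωB97M-V/def2-TZVP//B3LYP-D3(BJ)/def2-SVP in the gas phase for the methoxymethyl member, 12.7 kcal/mol, is higher than that for the oxazol-2-yl member, 10.3 kcal/mol. The blind forecast of 1.5 kcal/mol for the gap by which the oxazol-2-yl member would lie below the other, both barriers taken in electronic energy above the separated molecules at ωB97M-V/def2-TZVP//B3LYP-D3(BJ)/def2-SVP in the gas phase, came out 0.9 kcal/mol too small, which counts as a hit. In the calculation, the barrier in electronic energy above the separated molecules at ωB97M-V/def2-TZVP//B3LYP-D3(BJ)/def2-SVP in the gas phase of the oxazol-2-yl member lies 2.4 kcal/mol below that of the methoxymethyl member.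

What do the two transition states look like? By bond order is meant the Wiberg bond order in the IAO basis, at B3LYP-D3(BJ)/def2-SVP. At each saddle point the reacting atoms form a ring of five atoms. The bond at the carbon nearest the varied group is C1-C7, and O2-C5 stands across the ring from it. At the transition state of the methoxymethyl member, C1-C7 and O2-C5 are about equally far along. At the transition state of the oxazol-2-yl member, C1-C7 and O2-C5 are about equally far along. Side by side, the two members are about the same in the mean share of their change in bond order that the two forming bonds have made, the share of its change in bond order that C1-C7 has made, the share of its change in bond order that O2-C5 has made and the synchronicity, all at the transition state. As for the place on the path, the transition state is early in both members.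

Where does the step end? Each member closes to its ring, `COCCC1=CON(CC(=O)OC)C1` and `COC(=O)CN1CC(Cc2ncco2)=CO1`. For these two products, the reaction energy in electronic energy between the separate, relaxed molecules of the two sides at ωB97M-V/def2-TZVP//B3LYP-D3(BJ)/def2-SVP in the gas phase for the methoxymethyl member, -54.3 kcal/mol, and that for the oxazol-2-yl member, -55.3 kcal/mol, are about the same.

One further comparison of the two members remains. The barrier in electronic energy above the separated molecules at B3LYP-D3(BJ)/def2-SVP in the gas phase for the methoxymethyl member, 6.8 kcal/mol, is higher than that for the oxazol-2-yl member, 3.1 kcal/mol.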